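`c1ccc(O[C:8]([CH:4]=[C:6]=[O:3])=[O:9])cc1.C[CH:7]=[O:1]>>C[C@@H:7]1[O:9][C:8](Oc2ccccc2)=[CH:4][C:6](=[O:3])[O:1]1`

`F[C:8]([CH:4]=[C:6]=[O:3])=[O:9].C[CH:7]=[O:1]>>C[C@H:7]1[O:9][C:8](F)=[CH:4][C:6](=[O:3])[O:1]1`

Read from left to right, both reactions drawn here are of one class: each is a [4+2] cycloaddition of an alpha-oxoketene with a carbonyl compound to a 1,3-dioxin-4-one.

The phenoxy member and the fluoro member share the aldehyde partner, acetaldehyde, and the same reacting chain in the other partner. That chain starts at O9, the oxygen of the carbonyl at C8. C8 is joined to C4, which bears one hydrogen, and C4 is joined to the ketene carbon C6, which carries O3. In acetaldehyde, C7 is the carbonyl carbon, with a methyl group and a hydrogen on it, and O1 is its oxygen.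

Two bonds form in each reaction: O9-C7, from the carbonyl oxygen of the ketene partner to the aldehyde carbon, and C6-O1, from the ketene carbon to the aldehyde oxygen. Nothing is drawn as breaking, and every atom keeps its old neighbours. O9-C8, C4-C6 and C7-O1 each drop to a single bond, while C8-C4 rises to a double bond.

The one group that is changed sits on C8. The phenoxy member's partner is a phenyl ester, with the phenoxy group attached to C8 through its oxygen; the fluoro member's partner is an acid fluoride, with a fluorine atom on C8. C8 takes on no new neighbour, though two of its bonds change order, and it stands directly next to O9, which picks up the new bond to C7.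

Each product is a six-membered ring with two oxygens in it. Going round, the ring runs O1, C6, C4, C8, O9, C7. C6 holds O3 as a carbonyl, C7 holds the methyl group, and C8 holds the phenoxy group in the phenoxy member's product and the fluorine atom in the fluoro member's.

No lower barrier is named where the two lie within 1.0 kcal/mol; the numbers compared are electronic energies in the gas phase; each structure is the one optimised at B3LYP-D3(BJ)/def2-SVP, whatever the level of its energy; a barrier means, for both members, the height above the separated molecules. The phenoxy member's barrier stands at 4.6 kcal/mol and the fluoro member's at 3.4 kcal/mol at M06-2X/def2-TZVP; the gap is 1.2 kcal/mol, and the lower barrier is the fluoro member's. The phenoxy member comes to a barrier of 3.3 kcal/mol at ωB97M-V/def2-TZVP, the fluoro member to one of 2.6 kcal/mol: 0.7 kcal/mol apart, and so too close to call. The change from M06-2X/def2-TZVP to ωB97M-V/def2-TZVP moves the phenoxy member's barrier by -1.3 kcal/mol and the fluoro member's by -0.8 kcal/mol; with its sign, as the fluoro member's barrier less the phenoxy member's, the gap reads -1.2 kcal/mol and then -0.7 kcal/mol: a move of 0.5 kcal/mol. Taking the counted pairs of the class together, 628 pairs of 377 reactions, the same change of level moves a barrier by 1.3 kcal/mol in the median and a pair's gap by 0.3 kcal/mol, sizes without sign; eight of ten gaps move by 0.6 kcal/mol or less; of the 302 pairs whose gap is called at M06-2X/def2-TZVP, the order at ωB97M-V/def2-TZVP is the same in 245, the reverse in none and too close to call in 57; this pair is among those counted. Where a further pair of the class comes in, the gap at M06-2X/def2-TZVP stands for the gap at ωB97M-V/def2-TZVP, give or take 0.6 kcal/mol in eight cases of ten; against a gap's 0.3 kcal/mol, a barrier's own median move is 1.3 kcal/mol: twice as much or more; how true either level is lies outside these numbers. The gap of this pair moves by 0.5 kcal/mol, which lies within the 0.6 kcal/mol that covers eight cases of ten; and the order that is called at M06-2X/def2-TZVP cannot be called at ωB97M-V/def2-TZVP.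

How often such an estimate holds was counted on some computed cases of the class; for further cases it may hold less often.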